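`[CH:9]#[N+:3][NH-:2].C[C:4](C#N)=[CH2:6]>>C[C@:4]1(C#N)[CH:9]=[N:3][NH:2][CH2:6]1`

`[CH:9]#[N+:3][NH-:2].C[C:4](C)=[CH2:6]>>C[C:4]1(C)[CH:9]=[N:3][NH:2][CH2:6]1`

As drawn, from left to right, either reaction is a 1,3-dipolar cycloaddition of a nitrile imine to an alkene.

The cyano member and the methyl member start from the same nitrile imine, a chain of three atoms: C9 carries one hydrogen and a triple bond to the positively charged N3, and N2 carries one hydrogen and the negative charge. The partner in each is an alkene with a methylene end, C6, and a second end, C4, that bears a methyl group. In both reactions the new bonds are C9-C4 and N2-C6. C4-C6 drops to a single bond, C9-N3 drops to a double bond, and no bond breaks outright. The one group that changes is the other substituent on C4: a cyano group in the cyano member, a methyl group in the methyl member. It sits directly on an atom that gains a bond. Each product is a ring of five atoms, running C4, C9, N3, N2, C6, with the hydrogen kept on N2. The cyano member's product has methyl and cyano on C4, and the methyl member's has two methyl groups there.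

Both members' barriers are counted from the separated molecules; each structure is the one optimised in the gas phase, with the solvent model added by a single-point calculation; a gap is called only where it is larger than 1.0 kcal/mol; the numbers compared are electronic energies at B3LYP-D3(BJ)/def2-SVP.

The cyano member's barrier stands at 4.6 kcal/mol and the methyl member's at 8.5 kcal/mol in the gas phase: the cyano member has the lower barrier, by 3.9 kcal/mol.

In a conductor-like polarizable continuum model of acetonitrile one finds a barrier of 5.6 kcal/mol for the cyano member and of 10.9 kcal/mol for the methyl member: the cyano member has the lower barrier, by 5.3 kcal/mol.

From the gas phase to the conductor-like model of acetonitrile the cyano member's barrier moves by +1.0 kcal/mol and the methyl member's by +2.4 kcal/mol; the gap between the two, counted as the methyl member's barrier less the cyano member's, changes from +3.9 kcal/mol to +5.3 kcal/mol, by 1.4 kcal/mol.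

Over 52 counted pairs, made of 65 reactions of this class, a barrier's move has a median size of 2.4 kcal/mol, a gap's move one of 0.4 kcal/mol, and eight of ten gaps move by no more than 1.1 kcal/mol; the order that is called in the gas phase, in 33 pairs, stands in the conductor-like model of acetonitrile in 31, is turned round in none and is too close to call in 2; this pair is one of those counted.

For a further pair of this class, take the gap in the gas phase as the estimate of the gap in the conductor-like model of acetonitrile, usually to within 1.1 kcal/mol; a single barrier is another matter: its median move, 2.4 kcal/mol, is at least twice the gap's, 0.4 kcal/mol; the 1.1 kcal/mol comes from the spread of the gaps' moves and says nothing of the error of the continuum model.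

This pair's own move of the gap, 1.4 kcal/mol, lies beyond the 1.1 kcal/mol that covers eight cases of ten; the pair's order holds: the cyano member has the lower barrier in the gas phase and in the conductor-like model of acetonitrile.

How often such an estimate holds was counted on some computed cases of the class; for further cases it may hold less often.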